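Which bonds change in the step `c1(c(F)cccc1)[C@@]1(CBr)OC([C:7](=[CH2:4])C1)=O.C1CCCC[CH:8]1>>C1CCCC[CH:8]1[CH2:4][C:7]1C(=O)O[C@](CBr)(c2ccccc2F)C1`, what does its transition state look like, and how high is its barrier?

The bond C4-C8 has to form, between the methylene carbon C4 of the substrate and the radical carbon C8 of the cyclohexyl radical. No bond breaks as drawn. C4-C7, a double bond in the substrate, drops to a single bond. The change drawn is an addition of a carbon radical at the methylene carbon of an alkene that bears a carbonyl group.

What sits on the reacting atoms? C4 carries two hydrogens. C7 is bonded to the carbonyl carbon of the ester group and to a ring methylene group. C8 carries one hydrogen and two ring carbons. The cyclohexyl radical is a six-membered ring. The ester group of the substrate lies in a five-membered ring, and the ring carbon bonded to the ester oxygen bears a bromomethyl group and a fluorophenyl group. In the product as drawn, C7 carries the unpaired electron, and C4 is a methylene group between C7 and C8.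

How does the geometry answer this bond change? The double bond of the substrate appears with C4-C7 at 1.32 Å at the path's start. How far apart are C4 and C8 at the energy maximum, and what has become of the double bond there? The computation finds C4-C8 at 2.37 Å in the transition structure, alongside C4-C7 measuring 1.35 Å at the transition state. The bonded pair appears with a C4-C8 distance of 1.55 Å in the path's last minimum, next to C4-C7 measuring 1.48 Å at the path's end.

How large is the barrier, and what is the energy balance of the step? For these energies, the measure is gas-phase electronic energy, from the complex of both partners. The coordinates and energies rest on the neural network potential OrbMol v2. The step faces a 2.6 kcal/mol barrier. Its balance is a reaction energy of -30.8 kcal/mol between the two end minima. The barrier is counted from a single arrangement and conformer of the partners, and a lower one is not ruled out. The potential imitates ωB97M-V/def2-TZVPD.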